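Groups as drawn in `C[CH2:6][NH:1][C:2](N)=O>>[H]/[N:1]=[CH:6]\C.N[CH:2]=O`: a methyl group sits on C6, and an amino group and a carbonyl oxygen sit on C2. What is called its class here: steps of two public data sets, computed anew, whose bonds form, break and change in order between the same elements and in the same pattern as this one's.

The left side is a single molecule, ethylurea, `C[CH2:6][NH:1][C:2](N)=O`: a urea with an ethyl group on one of its two nitrogens. That substituted nitrogen is N1. It bears one hydrogen and stands between C6 and C2, linking the ethyl group to the carbonyl carbon. C6 is the methylene carbon of the ethyl group, and besides the methyl group and N1 it bears H6 and one further hydrogen. C2 is the carbonyl carbon, and its three neighbours are the carbonyl oxygen, the amino group and N1.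

Four bonds change in this one step. C6-H6 breaks and C2-H6 forms, so H6 passes from C6 to C2, an atom two bonds away through N1. N1-C2 breaks, and that splits the one molecule into two. C6-N1 rises to a double bond. At the saddle point the reacting atoms C6, N1, C2 and H6 form a ring of four atoms. The bonds to the methyl group, the carbonyl oxygen and the amino group stay as drawn. The products are ethanimine, `[H]/[N:1]=[CH:6]\C`, where C6 and N1 each bear one hydrogen, and formamide, `N[CH:2]=O`, where C2 bears the former H6 in place of N1.

Electronic energies in the gas phase, barriers from the minimum at the reactant end of the path; both levels on geometries from B3LYP-D3(BJ)/def2-SVP. -1.4 kcal/mol: by so much this step's barrier moves from M06-2X/def2-TZVP, 97.4 kcal/mol, to ωB97M-V/def2-TZVP, 96.0 kcal/mol. Among the 86 steps of its class computed alike the median move is -1.1 kcal/mol; between -2.0 kcal/mol and -0.3 kcal/mol lie eight of ten: this step lies inside that span. Add the class's median to a barrier at M06-2X/def2-TZVP: in eight of ten or more of these steps the sum lay within 0.9 kcal/mol of the barrier at ωB97M-V/def2-TZVP; on a next step of the class allow for as much. On this step itself 97.4 kcal/mol with the median added gives 96.3 kcal/mol, 0.3 kcal/mol from the 96.0 kcal/mol at ωB97M-V/def2-TZVP: within that allowance; with nothing added the two barriers lie 1.4 kcal/mol apart; this step is one of the 86 steps counted.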